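In `COC(=O)c1ccc(-[n:7]2[n:3][c:2](C)[o:9][c:6]2=O)cc1` a methyl group sits on C2, a carbonyl oxygen outside the ring sits on C6, and a phenyl ring sits on N7; the para position of that phenyl ring carries a methyl ester group. The reactant is built on a five-membered ring of two nitrogen atoms, two carbon atoms and one oxygen atom. The other side of the step holds two molecules, `COC(=O)c1ccc([N-:7][N+:3]#[C:2]C)cc1` and `O=[C:6]=[O:9]`. The step drawn here, read from left to right, is a loss of carbon dioxide from a 1,3,4-oxadiazol-2(3H)-one to a nitrile imine. In the reactant, O9 links C2 to C6, N7 links C6 to N3, and a carbon-nitrogen double bond joins N3 to C2 as the ring is commonly drawn. C6 has three neighbours: N7, O9 and the carbonyl oxygen. Two bonds break, C2-O9 and N7-C6, and these cut the ring at two places. No new bond joins two atoms that stood apart in the reactant. One fragment holds C2, N3 and N7; the other holds C6, O9 and the carbonyl oxygen. In carbon dioxide, C6 stands between its two oxygen atoms, and C6-O9 rises to a double bond. In the nitrile imine, C2-N3 is drawn as a triple bond, and C2 has two neighbours, N3 and the methyl carbon. N7 also has two neighbours there, N3 and a phenyl carbon. N3 bears a formal positive charge and N7 a formal negative charge, while the reactant as drawn bears formal charges on none of its atoms. By reaction energy is meant the difference between the separate, relaxed molecules of the two sides; all energies are electronic energies in the gas phase; the geometries come from B3LYP-D3(BJ)/def2-SVP and stay the same at both levels. The reaction energy of this step is 43.6 kcal/mol at B3LYP-D3(BJ)/def2-SVP, 48.0 kcal/mol at ωB97M-V/def2-TZVP: a shift of +4.4 kcal/mol. Within the class, over 111 counted steps, the median shift is +4.0 kcal/mol, with eight of ten between +3.3 kcal/mol and +4.9 kcal/mol; among those counted, this step lies inside that span. Given a further step of the class, add 4.0 kcal/mol to its reaction energy at B3LYP-D3(BJ)/def2-SVP to estimate the one at ωB97M-V/def2-TZVP, with a margin of 0.9 kcal/mol, that span's farthest reach from its median; that margin is on the change of level alone. Worked on this step, 43.6 kcal/mol plus 4.0 kcal/mol makes 47.6 kcal/mol, where ωB97M-V/def2-TZVP gives 48.0 kcal/mol, 0.4 kcal/mol away, inside the margin.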